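`c1cc(c(c(C)c1)C(N1CCC([N:2]2[CH2:3][CH2:1][CH:7]([N:5](Cc3ccccc3)C(C3CCC3)=O)[CH2:4][CH2:6]2)CC1)=O)C`

A: The six ring atoms C6-C4-C7-C1-C3-N2 are the part that moves, and here is the whole molecule: `c1cc(c(c(C)c1)C(N1CCC([N:2]2[CH2:3][CH2:1][CH:7]([N:5](Cc3ccccc3)C(C3CCC3)=O)[CH2:4][CH2:6]2)CC1)=O)C`.

B: N2 carries a second piperidine ring, whose nitrogen bears a benzoyl group with a methyl group on each carbon beside the carbonyl. C7 carries N5, which holds a benzyl group and a cyclobutane carbonyl group. C3 and C6 flank N2, while C1 and C4 flank C7.

A: What happens here is a piperidine ring moving out of its chair.

B: From which chair does it start, and what shape does it reach?

A: The chair is the one in which N5 on C7 is equatorial. The ring sets out as a chair and ends as a boat-like form.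

B: Where do the numbers come from?

A: Behind energies and geometries stands a neural network potential named OrbMol v2. Tell the blind forecast first, from the drawing and the motion alone.

B: The forecaster saw large groups at opposite ends of the ring and placed both equatorial in a well-staggered starting chair. It reasoned that leaving this chair forced eclipsing along several ring bonds, and it began from the ordinary cost for a saturated six-membered ring. It judged that N2 softened the torsions a little, carrying a lone pair in place of a hydrogen and being able to flatten or invert somewhat at the crest. Against that, it weighed the near-planar N5, whose arms were geared against the ring hydrogens and against C4 and C1, and it added a small penalty for repacking them during the twist. It noted that N2 and C7 sat across the ring from each other, leaving both groups pseudo-equatorial in a twist form with no severe flagpole contact. Dispersion between the folded arms seemed already present in the chair, and it settled on near-normal values for the crest and for the twist-boat.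

A: The potential aims to copy ωB97M-V/def2-TZVPD. Now the calculation.

B: Gas-phase electronic energy is meant, counted from the starting form. The ring crosses a barrier of 12.0 kcal/mol. The path began from a single starting conformer. The guess for the barrier, 10.8 kcal/mol, turned out 1.2 kcal/mol too low.

A: What about the end point?

B: The second minimum sits 3.5 kcal/mol above the first. On the end minus the start the forecaster gave 5.5 kcal/mol, which is 2.0 kcal/mol too high. The boat-like form faces a return barrier of 8.5 kcal/mol.

A: And the ring geometry along the path?

B: At the transition state the total pucker of the ring comes to 0.54 Å; it is 0.54 Å in the chair and 0.77 Å in the boat-like form. The sum of the three bond angles at N2 goes from about 345° in the chair to 349° at the saddle point and to about 340° in the boat-like form.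

A: How far does the path reach?

B: This is the first leg of a ring inversion; the way on to the other chair was not computed.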